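Which bonds have to be made and broken in `Fc1c(F)c(F)c([C@@H:6]([CH3:8])[O:9][CH:1]=[O:7])c(F)c1F>>Fc1c(F)c(F)c([CH:6]=[CH2:8])c(F)c1F.[O:9]=[CH:1][OH:7]`, and what can be said of its barrier? The step drawn here, read from left to right, is an ester pyrolysis (syn elimination of an acid from a carboxylic or carbonic ester).

H8-O7 has to be made, and H8-C8 and C6-O9 have to be broken. The reactant `[CH3:8][C@@H:6]([O:9][CH:1]=[O:7])c1c(F)c(F)c(F)c(F)c1F` is a formate ester with a pentafluorophenyl group on its alcohol carbon. Its aromatic ring is a six-membered carbon ring with five fluorine atoms, and the sixth ring carbon is bonded to C6. C6 carries four different groups: that ring, one hydrogen, the methyl carbon C8 and the ester oxygen O9. C8 carries three hydrogens, and H8 is one of them. O9 links C6 to the formyl carbon C1, which bears one hydrogen and the carbonyl oxygen O7. H8 stands on C8 in the reactant and on O7 in the product, and O9 parts from C6 and stays on C1. At the saddle point the reacting atoms form a ring of six atoms, in the order H8, C8, C6, O9, C1, O7. The five carbon-fluorine bonds and the bonds of the aromatic ring stay as drawn on both sides.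

Two molecules result. In `[CH2:8]=[CH:6]c1c(F)c(F)c(F)c(F)c1F`, pentafluorostyrene, C8-C6 rises to a double bond: C6 bears the aromatic ring, one hydrogen and C8, and C8 is a methylene end with two hydrogens. In `[O:9]=[CH:1][OH:7]`, formic acid, O9-C1 rises to a double bond and C1-O7 drops to a single bond: C1 bears one hydrogen, O9 is the carbonyl oxygen and O7 is a hydroxyl oxygen bearing the former H8.

Both barriers are electronic energies in the gas phase, counted from the reactant at its lowest located minimum, on geometries from B3LYP-D3(BJ)/def2-SVP. -2.7 kcal/mol: by so much this step's barrier moves from M06-2X/def2-TZVP, 54.0 kcal/mol, to ωB97M-V/def2-TZVP, 51.3 kcal/mol. Its class, 95 steps computed alike, has a median of -2.4 kcal/mol for that change, with eight of ten from -2.8 kcal/mol to -1.7 kcal/mol: this step lies inside that span. A next step of this class computed alike: its barrier at M06-2X/def2-TZVP plus the class's median, give or take 0.7 kcal/mol, is what to expect at ωB97M-V/def2-TZVP: it held in eight of ten or more of these steps. For this step too the sum came within the allowance: 51.6 kcal/mol, 0.3 kcal/mol from its barrier at ωB97M-V/def2-TZVP; with nothing added the two barriers lie 2.7 kcal/mol apart; this step is itself among the 95 steps counted.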